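Start with what you can read off this drawing, `CN(C)C(=O)[C:8]1=[CH:9][CH2:7][CH:4]=[C:2](C)[CH2:3]1>>CN(C)C(=O)[c:8]1[cH:9][cH:7][cH:4][c:2](C)[cH:3]1.[H][H]`: a dimethylamide group sits on C8, a methyl group sits on C2, and C3, a ring methylene carbon, lies between those two substituted carbons. As drawn, from left to right, this step is a loss of dihydrogen from a cyclohexa-1,4-diene to an arene. Where does the dihydrogen come from? You find its atoms on two ring methylene carbons: H3 on C3 and H7 on C7, each of which bears one further hydrogen. And what are the neighbours of C7? They are C4 and C9, two ring carbons with one hydrogen each and no substituent. In the six-membered ring of the reactant, C8-C9 and C4-C2 are drawn as the double bonds, with C3 linking C2 to C8 on one side and C7 linking C4 to C9 on the other. Which bonds must change, then? C3-H3 breaks, H7-C7 breaks, and H7-H3 forms. What does the ring become? You get a benzene ring in which C3 and C7 carry one hydrogen each. No structure was relaxed in a solvent model: each such model acts on the gas-phase geometries as they are; one level serves throughout, B3LYP-D3(BJ)/def2-SVP, and the energies are electronic; as its zero a barrier has the reactant at its lowest located minimum. For this step a barrier of 45.5 kcal/mol in a conductor-like polarizable continuum model of acetonitrile stands beside one of 45.7 kcal/mol in the SMD (solvation model based on density) continuum model of acetonitrile; that makes a shift of +0.2 kcal/mol. In the class as counted, 117 steps, the shift of the barrier has +0.3 kcal/mol as its median and +0.2 kcal/mol to +0.3 kcal/mol as the span of eight in ten; this step, itself counted, lies at the lower edge of that span. For a further step that belongs to this class, to get the barrier in the SMD model of acetonitrile, add 0.3 kcal/mol to the one in the conductor-like model of acetonitrile, the margin being 0.1 kcal/mol, the farthest that the span runs from its median; the margin is on the shift alone, not on how true either model is. For the step at hand, 45.5 kcal/mol plus 0.3 kcal/mol gives 45.8 kcal/mol, while the SMD model of acetonitrile gives 45.7 kcal/mol, and that leaves 0.1 kcal/mol, inside the margin; the barrier in the conductor-like model of acetonitrile, left as it is, lies 0.2 kcal/mol from the value computed in the SMD model of acetonitrile.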